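What happens to the bonds in `Fc1cc(F)cc([C:9]2=[C:5](C(F)(F)F)[C@H:2]3CC[C@@H:1]2[C:6]3=[O:3])c1>>[O+:3]#[C-:6].Fc1cc(F)cc([C:9]2=[CH:1]CC[CH:2]=[C:5]2C(F)(F)F)c1`, and how high is the barrier?

Start with the bonds that must go: C1-C6 and C2-C6 break. C6 is the carbonyl carbon, bonded to C1, C2 and O3, and it stands as a one-atom bridge across the ring. Once both of those bonds are lost, C6 leaves with O3 as carbon monoxide, `[C-:6]#[O+:3]`. No bond forms between atoms that were apart; every other change is a change of order along a bond already there. C6-O3 rises to a triple bond.

Now look at what stays behind. The reactant has one carbon-carbon double bond, between C9 and C5. C9 bears the phenyl ring with fluorine at both meta positions, and C5 bears the trifluoromethyl group. C1 and C2 are the bridgehead carbons, each with one hydrogen. C1 is bonded to C9, C2 is bonded to C5, and two methylene groups link C1 and C2 on the other side. C6 is a member of two five-membered rings in the reactant: one runs through C1, C9, C5 and C2, the other through C1, the two methylene carbons and C2. Both rings open into one when the bridge leaves.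

C1 and C2 each lose a neighbour. In the product C1-C9 rises to a double bond, C5-C2 rises to a double bond and C9-C5 drops to a single bond. That product, `Fc1cc(F)cc([C:9]2=[CH:1]CC[CH:2]=[C:5]2C(F)(F)F)c1`, is a six-membered ring of C1, C9, C5, C2 and the two methylene carbons. No hydrogen moves, and the two substituents stay on C9 and C5.

No structure was relaxed in a solvent: each number there rests on single points at the gas-phase geometries and is set against the gas phase; energies are electronic, at B3LYP-D3(BJ)/def2-SVP, the barrier counted from the minimum at the reactant end of the path; 0.5 kcal/mol or less counts as about the same.

The calculation gives a barrier of 35.9 kcal/mol in the gas phase for the loss of C6 and O3.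

In the conductor-like model acetonitrile raises the barrier by 1.6 kcal/mol and toluene raises it by 0.9 kcal/mol.

In SMD acetonitrile raises the barrier by 2.8 kcal/mol and toluene raises it by 2.0 kcal/mol.

Between the conductor-like model and SMD the barrier differs most for acetonitrile: by 1.2 kcal/mol, SMD's being the higher.

The charges are IAO charges.

The labelled atoms are the bridge carbon C6 and its oxygen O3, the bridgehead carbons C1 and C2, and the alkene carbons C5 and C9; at them C1-C6 and C2-C6 break, C1-C9 and C5-C2 rise to double bonds, C6-O3 rises to a triple bond and C9-C5 drops to a single bond.

Signs aside, the labelled atoms bear 0.44 e less charge at the transition state than at the reactant end of the path.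

Of every 100 steps computed alike whose labelled atoms bear over 0.10 e less charge, signs aside, at the transition state, acetonitrile in the conductor-like model lowers the barrier in 31, leaves it about the same in 36 and raises it in 33: this step is one of the 33 with the higher barrier; in SMD acetonitrile raises this step's barrier.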